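A diazo compound whose diazo carbon also carries a methyl ester group and a cyano group meets a terminal alkene that bears a cyanomethyl group.
`COC(=O)[C:8](C#N)=[N+:7]=[N-:1].N#CC[CH:5]=[CH2:6]>>COC(=O)[C@:8]1(C#N)[N:7]=[N:1][CH2:6][C@H:5]1CC#N`
Two bonds form, C8-C5 and N1-C6, and a five-membered ring with a nitrogen-nitrogen double bond results. For the diazo compound and the alkene, where the path begins, the two partners lie side by side in one complex.
The Wiberg bond orders (IAO basis, at B3LYP-D3(BJ)/def2-SVP) of the bonds that change, each at the reactant end of the path, at the transition state and at the product end: C8-C5 0.00, 0.34, 0.95; N1-C6 0.00, 0.45, 1.00; C8-N7 1.26, 1.14, 0.90; C5-C6 1.97, 1.48, 0.98; N7-N1 2.49, 2.25, 2.00.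
A synchronicity of 1 would mean that the bonds that form or break (C8-C5 and N1-C6) have all gone through the same share of their change in bond order at the transition state; it is 0.89, and the bonds that only change their order are not counted in it.
C8-C5 joins the diazo carbon to the substituted carbon of the alkene, the one next to the cyanomethyl group. In the mode that belongs to the single imaginary frequency of 448i cm-1 at the transition state, C8-C5 has the largest share of the stretching of the two forming bonds: 54%.
Atom by atom, the IAO charge, at B3LYP-D3(BJ)/def2-SVP, in e at the reactant end of the path, the transition state, the product end: C8 -0.16, -0.07, 0.00; N7 0.27, 0.09, -0.09; N1 0.01, -0.01, -0.06; C5 -0.11, -0.11, -0.11; C6 -0.30, -0.28, -0.18.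
N7 is the central nitrogen of the diazo group, drawn with a formal positive charge between the diazo carbon and the terminal nitrogen; in the calculation, the largest shift toward negative charge among the labelled atoms on the way to the transition state is N7's: 0.18 e. In the product N7 is drawn neutral, singly bonded to the ring carbon that holds the ester group and the cyano group, and doubly bonded to its nitrogen neighbour.
Reactant end of the path, transition state, product end: in that order, the sum of the Wiberg orders of the changing bonds that end at one atom: N7 (C8-N7 and N7-N1): 3.75, 3.39, 2.90, the transition state's neither the lowest nor the highest of the three by as much as 0.10.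
For the closure of the ring from the diazo compound and the alkene, the computed climb to the transition state is a barrier of 21.7 kcal/mol in electronic energy above the separated molecules at ωB97M-V/def2-TZVP//B3LYP-D3(BJ)/def2-SVP in the gas phase.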